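A: Take `C[CH2:4]/[CH:2]=[CH:11]\[CH:1]=[CH:8]/[C:5](c1ccccc1)=[CH2:3]>>C/[CH:4]=[CH:2]/[CH:11]=[CH:1]\[CH:8]=[C:5](\c1ccccc1)[CH3:3]`: H4-C3 forms and H4-C4 breaks.

B: C4 and C3 are bonded to each other?

A: They are not. Walk along the chain from C4 and you pass C2, C11, C1, C8 and C5 to reach C3. H4 travels between the two ends of a chain of seven carbons.

B: What does that chain hold in the reactant?

A: C4 is a saturated carbon carrying the methyl group and two hydrogens, H4 being one of them. Next come three conjugated double bonds, C2-C11, C1-C8 and C5-C3, joined by the single bonds C11-C1 and C8-C5. C3 is a methylene end, and C5 carries the phenyl group.

B: Where do the double bonds stand in the product?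

A: C4-C2, C11-C1 and C8-C5 each rise to a double bond. C2-C11, C1-C8 and C5-C3 each drop to a single bond. The chain has three double bonds on both sides of the arrow, and each one has moved one place toward C4.

B: And the two ends?

A: C3 is now a methyl group, and C4 keeps its methyl group and one hydrogen.

B: Does the phenyl group stay on a double bond?

A: Yes, C5 is a double-bond carbon on both sides, now through C8-C5. The phenyl ring itself keeps its bonds.

B: What about the drawn configurations?

A: The reactant has C2-C11 and C1-C8 drawn cis. The product has C4-C2 drawn trans and C11-C1 drawn cis.

B: One molecule in, one isomer out. How high is the barrier for carrying H4 across?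

A: Each number in a solvent rests on single points at the gas-phase geometries, in electronic energy at B3LYP-D3(BJ)/def2-SVP, and is set against the gas phase; the barrier is counted from the minimum at the reactant end of the path; up to 0.5 kcal/mol counts as about the same. The calculation finds a barrier of 13.8 kcal/mol in the gas phase.

B: In acetonitrile the conductor-like model lowers the barrier by 0.2 kcal/mol and SMD lowers it by 0.4 kcal/mol: both count as about the same as in the gas phase.

A: In toluene the conductor-like model lowers the barrier by 0.1 kcal/mol and SMD lowers it by 0.3 kcal/mol: both count as about the same as in the gas phase.

B: Acetonitrile and toluene leave the barrier about where the other does, 0.1 kcal/mol apart, both in the conductor-like model.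

A: Charges are IAO charges.

B: The named atoms are the chain carbons C4, C2, C11, C1, C8, C5 and C3 and the hydrogen H4, where H4-C4 breaks, H4-C3 forms, C4-C2, C11-C1 and C8-C5 rise to double bonds, and C2-C11, C1-C8 and C5-C3 drop to single bonds.

A: Signs aside, the named atoms bear about as much charge at the transition state as at the reactant end of the path. Of every 100 steps computed alike whose named atoms bear about as much charge, signs aside, at the transition state, acetonitrile in the conductor-like model lowers the barrier in 46, leaves it about the same in 36 and raises it in 18: this step is one of the 36 with about the same barrier; in SMD acetonitrile leaves this step's barrier about the same. With the geometries unchanged, a better level, ωB97M-V/def2-TZVP, gives this step a gas-phase barrier of 22.2 kcal/mol.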